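`FC(F)(F)O/[CH:8]=[CH:2]/[CH2:3][B:1](Cl)Cl>>FC(F)(F)O[C@@H:8]([CH:2]=[CH2:3])[B:1](Cl)Cl`

`C[Si](C)(C)/[CH:8]=[CH:2]/[CH2:3][B:1](Cl)Cl>>C[Si](C)(C)[C@H:8]([CH:2]=[CH2:3])[B:1](Cl)Cl`

Each of the two reactions drawn here, read from left to right, is a 1,3-borotropic shift of an allylboron compound.

What stays the same in both reactions is the allylic frame and the boron atom it carries. Each reactant is a three-carbon chain, C3, C2 and C8, with a double bond between C2 and C8 and a methylene at C3. That methylene is bonded to B1, and B1 bears two chlorine atoms. In the reaction the new bond B1-C8 forms and the bond B1-C3 breaks, and boron passes from one end of the chain to the other. C3-C2 rises to a double bond, and C2-C8 drops to a single bond. The one group changed is the substituent on C8. In the trifluoromethoxy member, C8 is bonded to the oxygen of a trifluoromethoxy group; in the trimethylsilyl member, C8 is bonded to the silicon of a trimethylsilyl group. The group sits directly on a reacting atom, the carbon that receives boron, and it stays there through the reaction. Each product has C8 as a saturated carbon bearing one hydrogen, the boron with its two chlorine atoms, the changed group and a vinyl group made of C2 and C3, with C3 as a terminal methylene. C8 is a stereocentre as drawn.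

All barriers here are electronic energies in the gas phase; each structure is the one optimised at B3LYP-D3(BJ)/def2-SVP, whatever the level of its energy; a barrier means, for both members, the height above the reactant at its lowest located minimum; two barriers that lie 1.0 kcal/mol or less apart count as too close to call. At B3LYP/def2-SVP the barrier is 30.3 kcal/mol for the trifluoromethoxy member and 24.7 kcal/mol for the trimethylsilyl member, a gap of 5.6 kcal/mol with the trimethylsilyl member as the lower. At B3LYP-D3(BJ)/def2-SVP one finds a barrier of 28.2 kcal/mol for the trifluoromethoxy member and of 21.2 kcal/mol for the trimethylsilyl member; the gap is 7.0 kcal/mol, and the lower barrier is the trimethylsilyl member's. The trifluoromethoxy member's barrier moves by -2.1 kcal/mol from B3LYP/def2-SVP to B3LYP-D3(BJ)/def2-SVP, the trimethylsilyl member's by -3.5 kcal/mol; taken as the trimethylsilyl member's barrier less the trifluoromethoxy member's, the gap is -5.6 kcal/mol at B3LYP/def2-SVP and -7.0 kcal/mol at B3LYP-D3(BJ)/def2-SVP, a move of 1.4 kcal/mol. For the 90 pairs counted in this class, which 91 reactions make up, by size, the median move is 2.5 kcal/mol for a barrier and 0.8 kcal/mol for a gap, and eight gaps of ten move by 1.1 kcal/mol or less; the order that is called at B3LYP/def2-SVP, in 57 pairs, stands at B3LYP-D3(BJ)/def2-SVP in 52, is turned round in none and is too close to call in 5; this pair is among those counted. With a further pair of the class in view, the estimate of the gap at B3LYP-D3(BJ)/def2-SVP is the gap at B3LYP/def2-SVP, to within 1.1 kcal/mol in eight cases of ten; against a gap's 0.8 kcal/mol, a barrier's own median move is 2.5 kcal/mol: twice as much or more; the 1.1 kcal/mol comes from the spread of the gaps' moves and holds nothing of the error of either level. With 1.4 kcal/mol, the move of this pair's gap lies beyond the 1.1 kcal/mol that eight of ten keep; the pair's order holds: the trimethylsilyl member has the lower barrier at B3LYP/def2-SVP and at B3LYP-D3(BJ)/def2-SVP.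

How often such an estimate holds was counted on some computed cases of the class; for further cases it may hold less often.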